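Student: If somebody sees only the drawn structures of this hydrogen shift, how high does the barrier come out, and where does the hydrogen sit at the top?

A good question to go through slowly. Begin with what the forecaster could see. It had the two structures, `Fc1cccc([C@H:3]2[CH:6]=[CH:9][CH:8]=[CH:2]2)c1` going to `Fc1cccc([C:3]2=[CH:6][CH:9]=[CH:8][CH2:2]2)c1`, the list of bonds that change, and the method to be used. It had no energy, no length and no bond order from the calculation. What anyone can read off the drawing is this. The reactant is a five-membered carbon ring with two double bonds and one saturated carbon, C3. That carbon bears both the hydrogen H3 and the fluorophenyl group. C2 is the ring neighbour of C3. In the step H3-C3 breaks and H3-C2 forms. In the same step C3-C6 rises to a double bond and C6-C9 drops to a single bond. Likewise C9-C8 rises to a double bond and C8-C2 drops to a single bond. In the product C2 is the saturated carbon, and the aryl group stands on a double-bond carbon.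

Now the reasoning from the structures alone. The forecaster pictured the hydrogen bridging the two neighbouring carbons while the double bonds move round the ring. The forecaster reasoned that the aryl group joins the conjugated system only in the product, so the step should release some energy. It reasoned that this release would move the transition state toward the reactant side, and that the barrier should come out somewhat under that of the unsubstituted ring. The forecaster thought the aryl group would also spread out whatever character develops on C3 as its bond to hydrogen stretches, which should trim the barrier again. The fluorine was expected to change next to nothing. For the geometry, the forecaster expected the breaking bond to be shorter than the forming one, since the top would be reached ahead of the midpoint.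

Then to the optimised structures, starting with the geometry of the bridge. The bond to be given up starts from an H3-C3 distance of 1.11 Å at the reactant end of the path. At the top of the path the computed structure has an H3-C3 distance of 1.29 Å at the transition state. For this breaking bond, the forecast of 1.40 Å for H3-C3 was 0.11 Å too long, which counts as a hit. The other arm of the bridge shows an H3-C2 distance of 1.34 Å, on its way to an H3-C2 distance of 1.11 Å at the product end of the path. The blind forecast of 1.48 Å for H3-C2 at the transition state was 0.14 Å too long, which counts as a hit.

Lengths tell where the hydrogen is; bond orders tell how much bonding has moved. A word on terms: by bond order is meant the Wiberg bond order in the IAO basis, by charge the IAO charge, at B3LYP-D3(BJ)/def2-SVP. The bridging hydrogen keeps an H3-C3 bond order of 0.46 at the transition state and has an H3-C2 bond order of 0.40. Around the ring the calculation finds a C3-C6 bond order of 1.29, a C6-C9 bond order of 1.50 and a C9-C8 bond order of 1.41. The remaining ring bond of the list has a C8-C2 bond order of 1.41. As a measure of progress, the two forming and breaking bonds have made 47% of their change in bond order on average. On the position of the saddle point along the path, the blind forecast that the transition state would be early does not hold: the transition state is central.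

Last comes the energy you asked about, and it needs a convention: barriers are counted from the minimum at the reactant end of the path; unless something else is named they are given in electronic energy, in the gas phase, at ωB97M-V/def2-TZVP//B3LYP-D3(BJ)/def2-SVP. The two ends of the path are separated by a -5.1 kcal/mol reaction energy in electronic energy between the minima at the two ends of the path at ωB97M-V/def2-TZVP//B3LYP-D3(BJ)/def2-SVP in the gas phase. The climb to the bridged structure is a barrier of 24.1 kcal/mol in electronic energy above the minimum at the reactant end of the path at ωB97M-V/def2-TZVP//B3LYP-D3(BJ)/def2-SVP in the gas phase. Against that number, the blind forecast of 24.5 kcal/mol for the barrier in electronic energy above the minimum at the reactant end of the path at ωB97M-V/def2-TZVP//B3LYP-D3(BJ)/def2-SVP in the gas phase was 0.4 kcal/mol too high, which counts as a hit.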